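A: With `c1ccc(cc1)CN1C(=O)CN(C(=O)c2cc3c([nH]2)ccc(OC)c3)C[C@@H]1C[N:7]1C[C@H]2[C@@H](C1)CCCC2.C[CH2:6][Br:9]>>COc1ccc2[nH]c(C(=O)N3CC(=O)N(Cc4ccccc4)[C@@H](C[N@+:7]4([CH2:6]C)C[C@H]5CCCC[C@H]5C4)C3)cc2c1.[Br-:9]` in front of it, the forecaster thought at once of two neutral partners that would have to separate charge.

B: What class of step is drawn?

A: In kind, the step is a displacement of halide from an alkyl halide by a tertiary amine.

B: What can be read straight off the drawing?

A: N7 bears three carbons in the reactant. In the product it bears a fourth, C6, and a formal positive charge. N7-C6 forms and C6-Br9 breaks, and Br9 leaves as bromide.

B: What did the forecaster make of the height of the barrier?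

A: The forecaster argued that the barrier should be high because charge would have to separate between neutral partners. It reasoned that the groups flanking N7 should push the barrier upward. It reasoned that the methyl group on C6 should do the same.

B: Was anything expected to pull the other way?

A: The forecaster thought that bromide should be a good leaving group. It also thought that the large substrate might stabilise the developing ion pair. It weighed these against each other and settled on a high figure.

B: And the two changing bonds?

A: The forecaster expected C6-Br9 to be clearly stretched, since charge would have to build up before the bromide could leave. It expected N7-C6 to be fairly advanced and clearly longer than a finished ammonium bond.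

B: Then let us turn to the calculation. What are its terms?

A: Here, counting starts at the complex of both partners, in gas-phase free energy (Grimme's treatment of low modes, 298 K, 1 atm), unless said otherwise. Both energies and geometries were taken from OrbMol v2, which is a neural network potential.

B: How high is the climb?

A: The calculation returns a barrier that comes to 36.5 kcal/mol. The blind forecast of 27.0 kcal/mol for the barrier was 9.5 kcal/mol too low. The path began from a single starting conformer.

B: What does the saddle point look like?

A: Here, charges and Wiberg bond orders are those of GFN2-xTB. The three reacting atoms form an angle N7-C6-Br9 of 157° at the transition state. The two changing bonds carry an N7-C6 bond order of 0.34 in the transition structure and a C6-Br9 bond order of 0.54.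

B: And the carbon-bromine bond in angstroms?

A: The reactant has C6-Br9 at 1.95 Å at the reactant end of the path, and the computed saddle point has a C6-Br9 distance of 2.52 Å at the saddle point. The forecast of 2.55 Å for C6-Br9 turned out 0.03 Å too long.

B: And the new bond to nitrogen?

A: The product has an N7-C6 length of 1.51 Å at the end of the path, and the saddle point has N7-C6 of length 2.03 Å at the saddle. The guess of 2.05 Å for N7-C6 turned out 0.02 Å too long. The potential was built to copy ωB97M-V in def2-TZVPD.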